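The groups on and next to the reacting atoms can be read straight off the reaction as drawn, `O=[C:7]1[CH2:5][CH:1]=[C:3]1C(F)F>>O=[C:7]=[C:3](C(F)F)[CH:1]=[CH2:5]`. As drawn, from left to right, this step is an electrocyclic ring opening of a cyclobutenone to a vinylketene.

The reactant has a four-membered ring, and going around it one meets C7, C5, C1 and C3 in that order. C7 is the carbonyl carbon, and its oxygen is the one atom it bears outside the ring. C5 is a methylene carbon with two hydrogens and lies between C7 and C1. C1 carries one hydrogen. C3 carries no hydrogen: its substituent is the difluoromethyl group, whose carbon holds two fluorine atoms and one hydrogen. C1 and C3 share the double bond of the ring, so the end of that double bond that bears the difluoromethyl group is bonded directly to the carbonyl carbon. The difluoromethyl group therefore stands next to C7 and next to C1, and C5 is the ring atom opposite C3.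

The product is an open chain. Its oxygen is double-bonded to C7, and C7 is double-bonded to C3. C3 bears the difluoromethyl group and the vinyl group, which is made of C1 and C5, with C5 as its methylene end.

Reading from left to right, C7-C5 breaks, and this is the one bond lost; no bond forms as drawn. C7-C3 rises to a double bond. C1-C5 rises to a double bond. C3-C1 drops to a single bond. C7 goes from three neighbours to two, the oxygen and C3, and C5 keeps one carbon neighbour, C1. The oxygen stays on C7, the difluoromethyl group stays on C3, and every hydrogen stays on its carbon. The four labelled carbons end as a chain running C7, C3, C1, C5.

How far a bond has come means the share that it has made of its change in Wiberg bond order between the path's two ends; energies are electronic, at B3LYP-D3(BJ)/def2-SVP, in the gas phase, counted from the minimum at the reactant end of the path. The step has a barrier of 25.2 kcal/mol and a reaction energy of -3.8 kcal/mol. The saddle point in numbers: C7-C5 2.08 Å (bond order 0.46). At the saddle point the breaking bond has come 54% of its way; its class, 632 steps computed alike, has a median of 59%, with eight of ten from 56% to 63%: this step lies under the lower end of that span. Cut in two at their median reaction energy, -1.5 kcal/mol, these steps part so: the half with the lower reaction energies has its saddle points at a median of 58%, the other half at 60%: in this class the bonds have come less far at the saddle points of the steps with the lower reaction energies; this step is of the half with the lower reaction energies. Three classes, computed alike and ordered by their median reaction energies, each with that median and, behind it, the median of how far the bonds have come at its saddle points: 233 steps of the kind a 1,3-dipolar cycloaddition of a diazo compound to an alkyne: -44.0 kcal/mol, 27%; 45 steps of the kind a 1,3-dipolar cycloaddition of an azimine to an alkene: -26.9 kcal/mol, 39%; this step's own class, 632 steps: -1.5 kcal/mol, 59%. A next step of this step's class has 4 points to allow for around the class's median: eight of ten or more of its steps keep within that; less far the lower that next step's reaction energy.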